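`C/[N:4]=[CH:9]/[O:3][C:1](=O)c1cccc(C(F)(F)F)c1>>C[N:4]([CH:9]=[O:3])[C:1](=O)c1cccc(C(F)(F)F)c1`

`C/[N:4]=[CH:9]/[O:3][CH:1]=O>>C[N:4]([CH:9]=[O:3])[CH:1]=O`

The two reactions drawn here belong to one class: read from left to right, each is a Mumm rearrangement.

In the 3-(trifluoromethyl)phenyl member and the hydrogen member alike, the reacting chain is the same: N4 carries a methyl group and is double-bonded to C9, C9 carries one hydrogen and is singly bonded to O3, and O3 is bonded to the carbonyl carbon C1. Each reactant is an open chain in which N4, C9, O3 and C1 stand in that order. In both reactions, the acyl group passes from oxygen to nitrogen: N4-C1 forms and O3-C1 breaks. In the same step, C9-O3 rises to a double bond and C9-N4 drops to a single bond. The carbonyl oxygen on C1 stays in place.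

The one group that differs is the substituent on C1. In the 3-(trifluoromethyl)phenyl member it is a benzene ring, joined to C1 through one ring carbon and bearing a trifluoromethyl group meta to that carbon; in the hydrogen member it is a single hydrogen atom. The changed group thus sits directly on a reacting atom, C1, which takes up a bond to N4 and gives up its bond to O3. The trifluoromethyl group stands on the ring and is bonded to none of the reacting atoms.

Each product has N4 bonded to three carbons: the methyl carbon, C9 and C1. The 3-(trifluoromethyl)phenyl member gives an imide with a formyl group and a benzoyl group on N4, the benzoyl ring still bearing the trifluoromethyl group, and the hydrogen member gives an imide with two formyl groups on N4.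

Both levels use one set of geometries, optimised at B3LYP-D3(BJ)/def2-SVP; the barriers are given in electronic energy, in the gas phase; two barriers that lie 1.0 kcal/mol or less apart count as too close to call; both members' barriers are counted from the reactant at its lowest located minimum.

For the 3-(trifluoromethyl)phenyl member the barrier at B3LYP/def2-SVP is 24.6 kcal/mol, for the hydrogen member it is 23.0 kcal/mol: the two lie 1.6 kcal/mol apart, and the hydrogen member has the lower barrier.

The 3-(trifluoromethyl)phenyl member's barrier stands at 22.8 kcal/mol and the hydrogen member's at 22.8 kcal/mol at B3LYP-D3(BJ)/def2-SVP; to the tenth there is no gap: too close to call.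

The change from B3LYP/def2-SVP to B3LYP-D3(BJ)/def2-SVP moves the 3-(trifluoromethyl)phenyl member's barrier by -1.8 kcal/mol and the hydrogen member's by -0.2 kcal/mol; taken as the hydrogen member's barrier less the 3-(trifluoromethyl)phenyl member's, the gap is -1.6 kcal/mol at B3LYP/def2-SVP and 0.0 kcal/mol at B3LYP-D3(BJ)/def2-SVP, a move of 1.6 kcal/mol.

Over 136 counted pairs, made of 109 reactions of this class, 1.3 kcal/mol is the median size of a barrier's move and 0.6 kcal/mol that of a gap's; eight of ten gaps move by 1.4 kcal/mol or less; 92 of the pairs have a gap that is called at B3LYP/def2-SVP: at B3LYP-D3(BJ)/def2-SVP the order is kept in 67 of these, turned round in none and too close to call in 25; the count takes in this pair too.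

With a further pair of the class in view, the gap at B3LYP/def2-SVP stands for the gap at B3LYP-D3(BJ)/def2-SVP, give or take 1.4 kcal/mol in eight cases of ten; a single barrier is another matter: its median move, 1.3 kcal/mol, is at least twice the gap's, 0.6 kcal/mol; what is counted is what the change of level does to a pair's gap, not the error of either level.

The gap of this pair moves by 1.6 kcal/mol, which lies beyond the 1.4 kcal/mol that covers eight cases of ten; the order of the two is called at B3LYP/def2-SVP and too close to call at B3LYP-D3(BJ)/def2-SVP.

How often such an estimate holds was counted on some computed cases of the class; for further cases it may hold less often.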